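For the step `CC(=O)[N-:6][N+:3](C)=[CH2:1].Clc1cccc([C:2]#[CH:5])c1>>CC(=O)[N:6]1[N:3](C)[CH2:1][C:2](c2cccc(Cl)c2)=[CH:5]1`, how far does the barrier differ from one level of theory to another when the structures stay those of a single optimisation?

Two bonds have to be made, C1-C2 and N6-C5, and no bond has to break outright. The double bond C1-N3 drops to a single bond, and the triple bond C2-C5 becomes a double bond. The methylene carbon C1, attached to the positively charged N3, bonds to C2, the alkyne carbon that carries the chlorophenyl ring. The negatively charged N6, which carries the acetyl group, bonds to the terminal carbon C5. N3 and N6 are already joined to each other, so a five-membered ring closes through N3, C1, C2, C5 and N6, and the product has no formal charges. As drawn, from left to right, this step is a 1,3-dipolar cycloaddition of an azomethine imine to an alkyne.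

The saddle point of this step and the minima on both sides were optimised at B3LYP-D3(BJ)/def2-SVP, and every other level named below is a single point on those structures. Here the level is B3LYP-D3(BJ)/def2-SVP in the gas phase, energies are told in electronic energy and a barrier is measured from the separated molecules, save where something else is named. Which way does the barrier shift at each of the other levels, and by how much? What does the dispersion term contribute? What height does each level then give?

Taking the levels one functional after another, from B3LYP-D3(BJ)/def2-SVP to B3LYP/6-31G(d)//B3LYP-D3(BJ)/def2-SVP the barrier, counted from the separated molecules, rises by 8.1 kcal/mol; both barriers are in electronic energy in the gas phase. The dispersion term has an entry of its own: at B3LYP-D3(BJ)/def2-SVP, in electronic energy, the D3(BJ) dispersion term lowers the barrier, counted from the separated molecules, by 8.2 kcal/mol. With the next functional and its basis set, from B3LYP-D3(BJ)/def2-SVP to M06-2X/def2-TZVP//B3LYP-D3(BJ)/def2-SVP the barrier, counted from the separated molecules, rises by 5.7 kcal/mol; both barriers are in electronic energy in the gas phase. For the final level in the line, from B3LYP-D3(BJ)/def2-SVP to ωB97M-V/def2-TZVP//B3LYP-D3(BJ)/def2-SVP the barrier, counted from the separated molecules, rises by 5.1 kcal/mol; both barriers are in electronic energy in the gas phase.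

What heights do these shifts leave? With the saddle point and the minima on both sides kept as optimised at B3LYP-D3(BJ)/def2-SVP, the barrier in electronic energy above the separated molecules in the gas phase comes to 7.6 kcal/mol at B3LYP-D3(BJ)/def2-SVP, 15.7 kcal/mol at B3LYP/6-31G(d), 15.8 kcal/mol at B3LYP/def2-SVP, 13.3 kcal/mol at M06-2X/def2-TZVP and 12.7 kcal/mol at ωB97M-V/def2-TZVP.

Now the reaction energies, in the same order of levels, from the separate molecules `C=[N+](C)[N-]C(C)=O` and `C#Cc1cccc(Cl)c1` to the ring `CC(=O)N1C=C(c2cccc(Cl)c2)CN1C`. For the closure to this product, the calculation returns a reaction energy of -66.5 kcal/mol between the separate, relaxed molecules of the two sides, in electronic energy at B3LYP-D3(BJ)/def2-SVP in the gas phase. Next in the line stands a reaction energy of -58.0 kcal/mol between the separate, relaxed molecules of the two sides, in electronic energy at B3LYP/6-31G(d)//B3LYP-D3(BJ)/def2-SVP in the gas phase. Beside it stands a reaction energy of -58.3 kcal/mol between the separate, relaxed molecules of the two sides, in electronic energy at B3LYP/def2-SVP//B3LYP-D3(BJ)/def2-SVP in the gas phase. The next functional brings a reaction energy of -61.7 kcal/mol between the separate, relaxed molecules of the two sides, in electronic energy at M06-2X/def2-TZVP//B3LYP-D3(BJ)/def2-SVP in the gas phase. The line ends with a reaction energy of -64.2 kcal/mol between the separate, relaxed molecules of the two sides, in electronic energy at ωB97M-V/def2-TZVP//B3LYP-D3(BJ)/def2-SVP in the gas phase.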